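`COC(=O)[C:4]1=[CH:2][C@@H:8]2C[C@H](c3nccs3)[C@H:5]1[O:6][C:9]2=O`

C5 and C8 are the two bridgehead carbons of this bicyclic lactone, and the groups around them can be read off directly. C5 carries the ring oxygen O6. One carbon neighbour of C5 is C4, which bears the ester group; the other carbon neighbour bears the thiazole ring. C8 carries C9, the carbonyl carbon of the lactone. Its other neighbours are C2, an alkene carbon with one hydrogen, and the ring methylene. C2 and C4 share the one carbon-carbon double bond of the six-membered carbocycle, so the ester group sits directly on that alkene. Each of the three bridges between C5 and C8 holds two atoms: C4 and C2; the methylene and the carbon with the thiazole ring; O6 and C9.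

The step as drawn is `COC(=O)[C:4]1=[CH:2][C@@H:8]2C[C@H](c3nccs3)[C@H:5]1[O:6][C:9]2=O>>COC(=O)[C:4]1=[CH:5][C@@H](c2nccs2)C[CH:8]=[CH:2]1.O=[C:9]=[O:6]`.

As drawn, from left to right, this step is a retro-Diels-Alder loss of carbon dioxide from the bicyclic adduct of a 2-pyrone and an alkene.

Reading the two sides against each other, C8-C9 breaks and C5-O6 breaks, and the bridge of O6 and C9 leaves the ring system as a separate molecule. O6-C9 rises to a double bond in that molecule. In the ring, C4-C5 rises to a double bond, C8-C2 rises to a double bond and C2-C4 drops to a single bond. The six-membered ring thus comes out with two double bonds, and it keeps the ester group and the thiazole ring.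

For the path itself, energies are given in electronic energy at B3LYP-D3(BJ)/def2-SVP in the gas phase, unless something else is named, and a barrier is counted from the minimum at the reactant end of the path. The bond orders are of Wiberg's kind, in the IAO basis and the charges are IAO charges. The atoms to watch are C8, C9, C5 and O6. 2% into the stretch of the path in which the bonds change, the electronic energy at B3LYP-D3(BJ)/def2-SVP in the gas phase stands at 10.3 kcal/mol above the minimum at the reactant end of the path; C8-C9 is 1.54 Å long (bond order 0.91), C5-O6 is 1.60 Å long (0.83).

How high is the barrier of this step? The calculation finds a barrier in electronic energy above the minimum at the reactant end of the path at B3LYP-D3(BJ)/def2-SVP in the gas phase that comes to 33.5 kcal/mol. Beside it stands a barrier in electronic energy above the minimum at the reactant end of the path at ωB97M-V/def2-TZVP//B3LYP-D3(BJ)/def2-SVP in the gas phase that comes to 39.8 kcal/mol.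

Where does the transition state lie? The transition state comes at 52% of the stretch of the path in which the bonds change. Judged by how far the bond changes have come at the transition state, 56% on average (under 40% early, over 60% late), the transition state is central; the per cent of the stretch says where it lies on the way, which is another measure. The path has a single stage.

Do C8-C9 and C5-O6 break together or one after the other? Along the path C8-C9 lags behind C5-O6. At the transition state, C8-C9 is less advanced than C5-O6. C5-O6 is half changed at 39% of the stretch of the path in which the bonds change, and C8-C9 is half changed at 57% of that stretch.

Now return to the atoms of C8-C9 and C5-O6. 77% into the stretch of the path in which the bonds change, the electronic energy at B3LYP-D3(BJ)/def2-SVP in the gas phase stands at 24.6 kcal/mol above the minimum at the reactant end of the path; C8-C9 is 2.15 Å long (bond order 0.20), C5-O6 is 2.30 Å long (0.08).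

At 77% of that stretch the path is not yet at its end: the energy there lies 31.9 kcal/mol above the minimum at the product end of the path. The step has a reaction energy in electronic energy between the minima at the two ends of the path at B3LYP-D3(BJ)/def2-SVP in the gas phase that comes to -7.3 kcal/mol.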